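Bonds to make and break in this one, labels as drawn: `C[N:9]([CH3:8])[CH:1](C)[NH:2]N>>C/[N:9]=[CH:1]/C.N[NH:2][CH3:8]`. A carbon-nitrogen bond forms, two carbon-nitrogen bonds break and a carbon-nitrogen single bond becomes a double bond: this step and the other members of its class, steps that start from one molecule, taken from a public data set and computed anew, share this pattern of bonds. In the steps of one class the same bonds change and the same ones share an atom; the members have at most 10 non-hydrogen atoms. By label: C8-N2 forms, C8-N9 and C1-N2 break, and C1-N9 rises to a double bond. The reactant is a single neutral open-chain molecule built around C1. That carbon carries one hydrogen, a methyl group and two nitrogens, N2 and N9. N9 is a tertiary amine nitrogen: besides C1 it bears the methyl carbon C8 and a second methyl group. N2 carries one hydrogen and a terminal amino group, and with that group it forms a hydrazine unit. C8 is a plain methyl carbon with three hydrogens. At the saddle point, C1, N2, C8 and N9 form a ring of four atoms. Two neutral molecules come out. One is an imine: C1 bears its hydrogen and methyl group, N9 bears its one methyl group, and the drawing puts these two methyl groups on opposite sides of the new double bond. The other is methylhydrazine, with C8 now on N2, next to that nitrogen's hydrogen and amino group. The two barriers are taken from the minimum at the reactant end of the path; one level serves throughout, B3LYP-D3(BJ)/def2-SVP in the gas phase, for geometries and harmonic frequencies too; in this class one molecule passes through the saddle point. No vibration is ever at rest; what all of them keep at absolute zero is the zero-point energy, and its change enters the barrier. In electronic energy the barrier is 83.4 kcal/mol, with zero-point energy 79.9 kcal/mol: this step's correction comes to -3.5 kcal/mol. Among 156 steps of this class the correction runs from -3.6 kcal/mol to -1.6 kcal/mol in four cases of five, with -2.5 kcal/mol as its median; the step told here lies inside that range. To estimate a further step of this class, take 2.5 kcal/mol off its electronic barrier and expect to be within 1.1 kcal/mol, as for at least four in five counted steps. Here: 80.9 kcal/mol with the median correction, 79.9 kcal/mol by the calculation: 1.0 kcal/mol apart, inside the margin.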